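`C[N:6]=[N+:7]=[N-:2].COC(=O)[C:9]#[C:1]C(F)(F)F`

On the azide side of this case, N6 carries the methyl group, N7 stands in the middle of the three-nitrogen chain with a formal positive charge, and N2 stands at the open end with a formal negative charge. On the alkyne side, the two carbons of the triple bond carry different groups: C9 bears the methyl ester group and C1 bears the trifluoromethyl group. The reaction as drawn is `C[N:6]=[N+:7]=[N-:2].COC(=O)[C:9]#[C:1]C(F)(F)F>>COC(=O)[c:9]1[n:6](C)[n:7][n:2][c:1]1C(F)(F)F`. Reading the labels across the arrow settles which end meets which. N6, the nitrogen with the methyl group, is joined to C9, the carbon with the ester group. N2, the nitrogen with no substituent, is joined to C1, the carbon with the trifluoromethyl group. Two bonds must form, N6-C9 and N2-C1, and no bond breaks as drawn. The product is a five-membered ring that runs C9, N6, N7, N2, C1 and back to C9, so all three nitrogens of the chain and both carbons of the triple bond are ring atoms. In that ring the methyl group and the ester group stand on neighbouring atoms, while the trifluoromethyl group stands on the carbon beside N2. N7 and N2 carry no substituent in the product. The formal charges of the azide are gone from the drawing of the product, which is a neutral ring. How high is the barrier to this step?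

Energies are electronic, at B3LYP-D3(BJ)/def2-SVP; the barrier is counted from the complex of the two partners; each number in a solvent rests on single points at the gas-phase geometries and is set against the gas phase; 0.5 kcal/mol or less counts as about the same. For the step as drawn, the calculation finds a barrier of 15.2 kcal/mol in the gas phase. Acetonitrile raises the barrier by 0.1 kcal/mol in the conductor-like model and raises it by 0.1 kcal/mol in SMD: both count as about the same as in the gas phase. Toluene raises the barrier by 0.1 kcal/mol in the conductor-like model and leaves it unchanged to the tenth of a kcal/mol in SMD: both count as about the same as in the gas phase. Acetonitrile and toluene leave the barrier about where the other does, 0.0 kcal/mol apart, both in the conductor-like model. By charge is meant the IAO charge. The labelled atoms are the three chain nitrogens N6, N7 and N2 of the azide and the two carbons C9 and C1 of the triple bond; N6-C9 and N2-C1 form at them, and N7-N2 and C9-C1 go down in bond order. The labelled atoms bear 0.21 e less charge, whatever its sign, at the transition state than at the reactant end of the path. Of every 100 steps computed alike whose labelled atoms bear over 0.10 e less charge, signs aside, at the transition state, acetonitrile in the conductor-like model lowers the barrier in 31, leaves it about the same in 36 and raises it in 33: this step is one of the 36 with about the same barrier; in SMD acetonitrile leaves this step's barrier about the same.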